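In the furan `N#C[c:4]1[cH:5][cH:3]o[cH:6]1` the cyano group sits on C4, next to C6, and the ring oxygen is bonded to C6 and to C3, the two ends of the diene. In the aldehyde `[O:2]=[CH:7]c1cccs1` the thiophene ring and a hydrogen sit on the carbonyl carbon C7, which is double-bonded to O2. The step as drawn is `N#C[c:4]1[cH:5][cH:3]o[cH:6]1.c1csc([CH:7]=[O:2])c1>>N#C[C:4]1=[CH:5][C@@H:3]2O[C@H:6]1[C@H:7](c1cccs1)[O:2]2`. As drawn, from left to right, this step is a hetero-Diels-Alder reaction of a diene with a heterodienophile.

The product `N#C[C:4]1=[CH:5][C@@H:3]2O[C@H:6]1[C@H:7](c1cccs1)[O:2]2` is a bridged bicycle. C6-C7 is a new bond, joining one end of the diene to the aldehyde carbon, and C3-O2 is a new bond, joining the other end to the aldehyde oxygen. C6-C4 drops to a single bond, and so does C5-C3. C4-C5 rises to a double bond, with the cyano group on its C4 end. C7-O2 drops to a single bond. The ring through C3, C5, C4, C6, C7 and O2 has six atoms, and the former furan oxygen bridges C3 and C6. C3 now bears two oxygens and one hydrogen. C6 bears the bridging oxygen, C7 and a hydrogen. C7 bears O2, the thiophene ring, C6 and a hydrogen. All three are stereocentres as drawn.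

A reaction energy is the difference between the separate, relaxed molecules of the two sides; all energies are electronic energies in the gas phase; both levels are run on one set of geometries, from B3LYP-D3(BJ)/def2-SVP. This step's reaction energy is 19.4 kcal/mol at B3LYP/def2-SVP and 10.4 kcal/mol at B3LYP-D3(BJ)/def2-SVP, a shift of -9.0 kcal/mol. Within the class, over 648 counted steps, the shift has a median of -6.7 kcal/mol, eight of ten from -8.3 kcal/mol to -5.1 kcal/mol; this step, one of those counted, lies under that span. With a further step of this class in hand, take 6.7 kcal/mol off the value at B3LYP/def2-SVP, and the result estimates that step's reaction energy at B3LYP-D3(BJ)/def2-SVP, usually to within 1.6 kcal/mol, as far as that span reaches from the median; it is the shift's spread that the margin measures: how near either level comes to the true value is another matter. For this step the rule yields 19.4 kcal/mol less 6.7 kcal/mol, that is 12.7 kcal/mol, where B3LYP-D3(BJ)/def2-SVP gives 10.4 kcal/mol; the difference, 2.3 kcal/mol, is outside the margin.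

How often such an estimate holds was counted on some computed cases of the class; for further cases it may hold less often.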